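`COc1ccc([C:6](=[O:9])[SiH3:4])cc1`

A: Start at C6. It carries an aryl ring with a para methoxy group, a doubly bonded O9, and Si4, a silyl group with three hydrogens. The reaction as drawn is `COc1ccc([C:6](=[O:9])[SiH3:4])cc1>>COc1ccc([C:6][O:9][SiH3:4])cc1`.

B: Which bonds change?

A: Si4-O9 forms and Si4-C6 breaks. C6-O9 drops to a single bond, and C6 ends up bonded only to the ring and O9.

The step drawn here, read from left to right, is a 1,2-shift of silicon from carbon to oxygen in an acylsilane.

B: What would the structures alone lead one to expect?

A: The forecaster expected a distinctly uphill step. It reasoned that a carbene with a single carbon-oxygen bond could not match a carbonyl group with a silicon-carbon bond. It also reasoned that the strong silicon-oxygen bond and the donor aryl ring would keep that cost moderate. The forecaster expected the barrier to lie somewhat above the product, since the carbonyl pi bond would be largely broken before the new silicon-oxygen bond was well formed.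

B: And the calculation?

A: Barriers are counted from the reactant at its lowest located minimum; unless something else is named they are given in electronic energy, in the gas phase, at ωB97M-V/def2-TZVP//B3LYP-D3(BJ)/def2-SVP. For the climb to the saddle point, the calculation gives a barrier in electronic energy above the reactant at its lowest located minimum at ωB97M-V/def2-TZVP//B3LYP-D3(BJ)/def2-SVP in the gas phase that comes to 27.2 kcal/mol. The blind forecast of 36.0 kcal/mol for the barrier in electronic energy above the reactant at its lowest located minimum at ωB97M-V/def2-TZVP//B3LYP-D3(BJ)/def2-SVP in the gas phase came out 8.8 kcal/mol too high.

B: That is bare electronic energy. What comes next?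

A: Zero-point energy, the vibrational energy that a molecule keeps even at absolute zero. That term yields a barrier in electronic energy with zero-point energy above the reactant at its lowest located minimum at ωB97M-V/def2-TZVP//B3LYP-D3(BJ)/def2-SVP in the gas phase that comes to 26.9 kcal/mol.

B: Enthalpy?

A: Enthalpy brings a barrier in enthalpy above the reactant at its lowest located minimum at ωB97M-V/def2-TZVP//B3LYP-D3(BJ)/def2-SVP in the gas phase that comes to 26.4 kcal/mol.

B: And free energy?

A: The harmonic treatment comes out as a barrier in free energy (harmonic, 1 atm) above the reactant at its lowest located minimum at ωB97M-V/def2-TZVP//B3LYP-D3(BJ)/def2-SVP in the gas phase that comes to 27.8 kcal/mol. Treating the low modes after Grimme yields a barrier in free energy (low modes after Grimme, 1 atm) above the reactant at its lowest located minimum at ωB97M-V/def2-TZVP//B3LYP-D3(BJ)/def2-SVP in the gas phase that comes to 27.4 kcal/mol. Changing the standard state brings a barrier in free energy (harmonic, 1 M) above the reactant at its lowest located minimum at ωB97M-V/def2-TZVP//B3LYP-D3(BJ)/def2-SVP in the gas phase that comes to 27.8 kcal/mol. The same state with Grimme's low modes brings a barrier in free energy (low modes after Grimme, 1 M) above the reactant at its lowest located minimum at ωB97M-V/def2-TZVP//B3LYP-D3(BJ)/def2-SVP in the gas phase that comes to 27.4 kcal/mol.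

B: Does every count start from the reactant at its lowest located minimum?

A: The minimum at the reactant end of the path is a second zero, and it carries a barrier in electronic energy above the minimum at the reactant end of the path at ωB97M-V/def2-TZVP//B3LYP-D3(BJ)/def2-SVP in the gas phase that comes to 27.0 kcal/mol.

B: Where does the step lead?

A: The path ends at a reaction energy of 25.4 kcal/mol in electronic energy between the minima at the two ends of the path at ωB97M-V/def2-TZVP//B3LYP-D3(BJ)/def2-SVP in the gas phase. A second level yields a reaction energy of 32.1 kcal/mol in electronic energy between the minima at the two ends of the path at B3LYP-D3(BJ)/def2-SVP in the gas phase. The separate molecules show a reaction energy of 25.5 kcal/mol in electronic energy between the separate, relaxed molecules of the two sides at ωB97M-V/def2-TZVP//B3LYP-D3(BJ)/def2-SVP in the gas phase. The blind forecast of 24.0 kcal/mol for the reaction energy in electronic energy between the separate, relaxed molecules of the two sides at ωB97M-V/def2-TZVP//B3LYP-D3(BJ)/def2-SVP in the gas phase came out 1.5 kcal/mol too low, which counts as a hit.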